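Read as drawn, the reaction `N#C[C:5](/[CH:2]=[CH:3]\[CH:9]=[CH2:1])=[CH2:4]>>N#C[C:5]1=[CH:2][CH:3]=[CH:9][CH2:1][CH2:4]1` carries one group other than hydrogen on its chain of six carbons: a cyano group at C5. As drawn, from left to right, this step is a 6 pi electrocyclic ring closure.

The reactant is a cyano-substituted hexatriene, an open chain that runs C4, C5, C2, C3, C9, C1. Three double bonds alternate along it with two single bonds. The double bonds are C5-C4 at one end, C3-C2 in the interior and C1-C9 at the other end, and the single links between them are C2-C5 and C9-C3. The inner double bond, C3-C2, is drawn cis, with C5 and C9 on one side of it.

Both ends of the chain are methylene groups: C4 and C1 each bear two hydrogens. C2, C3 and C9 each bear one hydrogen. C5 bears none, and its three neighbours are the cyano group, C4 and C2. The cyano group therefore stands next to one end of the new bond, on the atom joined to C4. The corresponding neighbour of C1 is C9, which bears a hydrogen. Both atoms that become bonded are methylene carbons, and their neighbours differ.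

Between the two structures, one new bond appears and none is lost. C1-C4 forms, joining the two ends of the chain, so a six-membered ring closes. Five further bonds change order as drawn, three down and two up. C5-C4 drops to a single bond. C3-C2 drops to a single bond. C1-C9 drops to a single bond. C2-C5 rises to a double bond. C9-C3 rises to a double bond.

The product is a cyclohexadiene that bears the cyano group. Its two double bonds are linked through C3 and C2, and C1 and C4 are the two methylene groups of the ring. The cyano group remains on C5, now a ring carbon of a double bond. Its carbon-nitrogen triple bond and its link to C5 are drawn alike on both sides, and every hydrogen remains on its carbon.

Where on the path between these two structures does the saddle point lie?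

How far a bond has come means the share that it has made of its change in Wiberg bond order between the path's two ends; energies are electronic, at B3LYP-D3(BJ)/def2-SVP, in the gas phase, counted from the minimum at the reactant end of the path. 16.1 kcal/mol is the barrier, -30.3 kcal/mol the reaction energy. The saddle point has C1-C4 at 2.28 Å (bond order 0.40). 39%: so far the forming bond has come at the saddle point; over 174 steps of the class, computed alike, the median is 40%, and the middle eight tenths run from 37% to 41%: this step lies inside that span. Of these steps the half with a reaction energy of -22.7 kcal/mol or under has its saddle points at a median of 41%, the other half at 39%: in this class the two halves do not part clearly; this step is of the more downhill half. From class to class: of the 87 classes computed alike, the third whose median reaction energies are the most downhill (-107.9 kcal/mol to -31.5 kcal/mol) has its classes' saddle points at a median of 27%, the middle third 39%, the third at the uphill end (-9.5 kcal/mol to +39.7 kcal/mol) 51%; this step's class, at -22.7 kcal/mol, is of the middle third; for related steps textbooks know this direction, the more downhill the earlier the saddle point, as the Hammond postulate.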